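Question: how does the nitroso group of `O=[N:8][CH2:9][C:7](=[O:4])O` move from carbon to oxygen to give `C=C(O)ON=O`, how high is the barrier, and what does the transition state look like?

The forecaster could see the two drawn structures, the bonds that change, the method and the medium. It could see no energy, no length and no bond order. What the structures show is this. In the reactant the nitroso nitrogen N8 is bonded to the methylene carbon C9, and C9 is bonded to the carboxyl carbon C7, which carries the carbonyl oxygen O4 and a hydroxyl group. In the product N8 is bonded to O4. So C9-N8 breaks and N8-O4 forms. In the drawing C9-C7 rises to a double bond, and C7-O4 drops to a single bond. The whole change reads `O=[N:8][CH2:9][C:7](O)=[O:4]>>O=[N:8][O:4][C:7](O)=[CH2:9]`, and the reacting atoms C9, C7, O4 and N8 form a ring of four atoms at the transition state.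

From this the forecaster reasoned toward a barrier. It reasoned that a shift through so small a ring would be costly and would gain little stabilisation from being done in one act. The forecaster thought that the bond from carbon to the nitroso nitrogen should be rather weak, and that the lone pair and the low-lying pi system on nitrogen should help the group slide across. It also reasoned that giving up the carbonyl group for an enol and a weak bond from nitrogen to oxygen would leave the product above the reactant. On balance the forecaster expected a high barrier.

For the geometry, the forecaster expected the breaking bond to be stretched beyond its length in the reactant. It reasoned that the forming bond should be a little shorter than the breaking one, since oxygen was thought to be smaller than carbon and the product side should pull the saddle point somewhat toward itself. The forecaster judged that both partial bonds would be extended alike, so it expected a central transition state.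

Now the calculation, beginning with geometry. The breaking bond starts with C9-N8 at 1.50 Å at the reactant end of the path. The optimised saddle point has C9-N8 at 2.45 Å at the transition state. The forecast of 2.05 Å for C9-N8 came out 0.40 Å too short. The other contact of nitrogen appears there as N8-O4 at 1.87 Å. On this distance, the forecast of 1.95 Å for N8-O4 came out 0.08 Å too long, which counts as a hit. At the far side the computed minimum has N8-O4 at 1.50 Å at the product end of the path.

How far has the bonding changed at that point? A word on definitions: the charges are IAO charges and the bond orders are of Wiberg's kind, in the IAO basis, at B3LYP-D3(BJ)/def2-SVP. For the bond to oxygen, N8-O4 has made 53% of its change in bond order at the transition state. For the bond to carbon, C9-N8 has made 73% of its change in bond order. In the mean, on average the two forming and breaking bonds stand at 63% of their change in bond order. As to where the saddle point lies along the path, the blind forecast that the transition state would be central does not hold: this is a late transition state.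

Then the energies, with their convention: unless something else is named, an energy here is an electronic energy at M06-2X/def2-TZVP on geometries from B3LYP-D3(BJ)/def2-SVP in the gas phase, and a barrier is counted from the minimum at the reactant end of the path. Between its two end points the step has a 24.9 kcal/mol reaction energy in electronic energy between the minima at the two ends of the path at M06-2X/def2-TZVP//B3LYP-D3(BJ)/def2-SVP in the gas phase. Across the three methods, the barrier in electronic energy above the minimum at the reactant end of the path in the gas phase, always with the saddle point and the minima on both sides as optimised at B3LYP-D3(BJ)/def2-SVP, comes to 26.9 kcal/mol at B3LYP-D3(BJ)/def2-SVP, 35.1 kcal/mol at ωB97M-V/def2-TZVP and 36.9 kcal/mol at M06-2X/def2-TZVP. The blind forecast of 43.0 kcal/mol for the barrier in electronic energy above the minimum at the reactant end of the path at M06-2X/def2-TZVP//B3LYP-D3(BJ)/def2-SVP in the gas phase came out 6.1 kcal/mol too high.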